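I start with what is drawn. The diazo partner is `CN(C)C(=O)[CH:8]=[N+:4]=[N-:3]`, with the dimethylamide group on C8, the diazo carbon. One alkyne is `C#CCc1ccoc1`, and that gives the 3-furyl member. The other is `C#CCCOC`, and that gives the methoxymethyl member. The reaction of the 3-furyl member is `CN(C)C(=O)[CH:8]=[N+:4]=[N-:3].c1cc(C[C:9]#[CH:6])co1>>CN(C)C(=O)[C@@H:8]1[N:4]=[N:3][CH:6]=[C:9]1Cc1ccoc1`. Two bonds must form, C8-C9 and N3-C6, and they close a ring of C8, N4, N3, C6 and C9. C9 is the internal alkyne carbon and C6 is the terminal one. Each alkyne has a methylene on C9. Beyond that methylene, one carries the furan ring and the other carries the methoxymethyl group. I place the change there, further off from the reacting atoms.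

The forecaster reasoned that the furylmethyl group should pull a little harder by induction than a simple chain. It thought the vacant orbital of the alkyne should then lie a little lower. The forecaster pictured the furan ring leaning over the forming ring, a contact the floppy ether chain could make less well. The forecaster expected the 3-furyl member to have the lower barrier. It judged the gap to be small because the change is remote.

Setting first: the setting, unless another is named: electronic energy, ωB97M-V/def2-TZVP//B3LYP-D3(BJ)/def2-SVP, the gas phase, with a barrier measured from the separated molecules. The blind forecast that the 3-furyl member would have the lower barrier holds: the barrier in electronic energy above the separated molecules at ωB97M-V/def2-TZVP//B3LYP-D3(BJ)/def2-SVP in the gas phase for the methoxymethyl member, 21.5 kcal/mol, is higher than that for the 3-furyl member, 16.9 kcal/mol. On the size of the gap, the blind forecast of 0.6 kcal/mol for the gap by which the 3-furyl member would lie below the other, both barriers taken in electronic energy above the separated molecules at ωB97M-V/def2-TZVP//B3LYP-D3(BJ)/def2-SVP in the gas phase, came out 4.0 kcal/mol too small. I write the effect down as it stands. In the calculation, the barrier in electronic energy above the separated molecules at ωB97M-V/def2-TZVP//B3LYP-D3(BJ)/def2-SVP in the gas phase of the 3-furyl member lies 4.6 kcal/mol below that of the methoxymethyl member.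

Now I look at the transition states, one bond at a time. The changed group hangs on the methylene at C9. The next bond to ask about is C8-C9. The 3-furyl member shows C8-C9 at 2.23 Å at the transition state of the 3-furyl member, and the methoxymethyl member shows C8-C9 at 2.26 Å at the transition state of the methoxymethyl member. I move on to the other forming bond, N3-C6. The 3-furyl member has N3-C6 at 2.27 Å at the transition state of the 3-furyl member, and the methoxymethyl member has N3-C6 at 2.24 Å at the transition state of the methoxymethyl member.

Before I judge progress, I fix the term: by bond order is meant the Wiberg bond order in the IAO basis, at B3LYP-D3(BJ)/def2-SVP. At the transition state of the methoxymethyl member, C8-C9 and N3-C6 are about equally far along. The two members are about the same in the mean share of their change in bond order that the two forming bonds have made and the synchronicity, all at the transition state. On the position along the path, the transition state is early in both members.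

Where does the step end? The reaction energy in electronic energy between the separate, relaxed molecules of the two sides at ωB97M-V/def2-TZVP//B3LYP-D3(BJ)/def2-SVP in the gas phase for the methoxymethyl member, -52.3 kcal/mol, is higher than that for the 3-furyl member, -53.6 kcal/mol.

I end on the barriers again: the barrier in electronic energy above the separated molecules at B3LYP-D3(BJ)/def2-SVP in the gas phase for the 3-furyl member, 10.9 kcal/mol, is lower than that for the methoxymethyl member, 15.7 kcal/mol.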